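`C[Si](C)(C)[N:9]=[N+:2]=[N-:5].C/[CH:8]=[CH:4]/C=O>>C[Si](C)(C)[N:9]1[N:2]=[N:5][C@H:4](C=O)[C@H:8]1C`

`C[Si](C)(C)[N:9]=[N+:2]=[N-:5].C/[CH:8]=[CH:4]/C>>C[Si](C)(C)[N:9]1[N:2]=[N:5][C@H:4](C)[C@H:8]1C`

As drawn, from left to right, either reaction is a 1,3-dipolar cycloaddition of an azide to an alkene.

What stays the same in both reactions is the azide, trimethylsilyl azide: a silicon atom carrying three methyl groups is bonded to N9, and N9, N2 and N5 form an unbranched chain of three nitrogen atoms. The alkene carbons C8 and C4 are also common to both, joined by a trans double bond, with a methyl group on C8. The bond changes are shared as well. Two bonds form: N9-C8 joins the silylated nitrogen to the carbon bearing that methyl group, and N5-C4 joins the terminal nitrogen to the other alkene carbon. N9-N2 drops to a single bond, and C8-C4 drops to a single bond. No bond is drawn as breaking. One group differs, and it sits on C4, an atom that gains a bond to N5. In the formyl member the alkene is crotonaldehyde, with a formyl group, a carbon doubly bonded to oxygen and carrying one hydrogen, on C4. In the methyl member the alkene is a butene, with a methyl group on C4. Each product is a triazoline: a ring of five atoms, N9, N2, N5, C4 and C8, with a double bond between N2 and N5. The trimethylsilyl group stays on N9, and C4 keeps the formyl or methyl group.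

Both levels are asked on one set of geometries, optimised at B3LYP-D3(BJ)/def2-SVP; the zero of both barriers is the separated molecules; the numbers compared are electronic energies in the gas phase; a gap is called only where it is larger than 1.0 kcal/mol. At B3LYP-D3(BJ)/def2-SVP the calculation gives 12.7 kcal/mol for the formyl member and 17.8 kcal/mol for the methyl member, a gap of 5.1 kcal/mol with the formyl member as the lower. The formyl member comes to a barrier of 18.4 kcal/mol at B3LYP-D3(BJ)/def2-TZVP, the methyl member to one of 21.8 kcal/mol: the two lie 3.4 kcal/mol apart, and the formyl member has the lower barrier. The change from B3LYP-D3(BJ)/def2-SVP to B3LYP-D3(BJ)/def2-TZVP moves the formyl member's barrier by +5.7 kcal/mol and the methyl member's by +4.0 kcal/mol; the gap, the methyl member's barrier less the formyl member's, goes from +5.1 kcal/mol to +3.4 kcal/mol: a move of 1.7 kcal/mol. With 490 pairs of 505 reactions of this class counted, by size, the median move is 4.1 kcal/mol for a barrier and 0.5 kcal/mol for a gap, and eight gaps of ten move by 1.0 kcal/mol or less; 278 of the pairs have a gap that is called at B3LYP-D3(BJ)/def2-SVP: at B3LYP-D3(BJ)/def2-TZVP the order is kept in 234 of these, turned round in none and too close to call in 44; the count holds this pair too. If a further pair of this class is in question, the gap at B3LYP-D3(BJ)/def2-SVP stands for the gap at B3LYP-D3(BJ)/def2-TZVP, give or take 1.0 kcal/mol in eight cases of ten; against a gap's 0.5 kcal/mol, a barrier's own median move is 4.1 kcal/mol: twice as much or more; these numbers leave aside how near either level comes to the truth. Here the gap moves by 1.7 kcal/mol and so lies beyond the 1.0 kcal/mol that eight of ten keep; the order of the two holds, with the formyl member the lower at B3LYP-D3(BJ)/def2-SVP as at B3LYP-D3(BJ)/def2-TZVP.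

How often such an estimate holds was counted on some computed cases of the class; for further cases it may hold less often.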